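Which bonds have to be made and broken in `C[S@@:7](=[O:8])[S:6][CH2:9]c1cccc(Cl)c1>>C[S:7][OH:8].Clc1cccc([CH:9]=[S:6])c1`? The step drawn here, read from left to right, is a syn elimination of a thiosulfinate over five centres, giving a thiocarbonyl compound and a sulfenic acid. H9-O8 forms, H9-C9 breaks and S6-S7 breaks. What is the reactant? It is `C[S@@:7](=[O:8])[S:6][CH2:9]c1cccc(Cl)c1`, a thiosulfinate with the chain C9, S6, S7, O8. What sits on S7? You find a methyl group, the doubly bonded O8 and S6, and the drawing marks S7 as a stereocentre. And on C9? You find S6, the hydrogen H9, one further hydrogen and a benzene ring with a chlorine meta to C9. H9 passes from C9 to O8. C9-S6 rises to a double bond, and S7-O8 drops to a single bond. What comes out? One product is `C[S:7][OH:8]`, the sulfenic acid, in which S7 bears the methyl group and O8 bears the former H9. The other is `[S:6]=[CH:9]c1cccc(Cl)c1`, the thiocarbonyl compound, in which C9 bears one hydrogen and the chlorinated ring. At the saddle point the reacting atoms form a ring of five atoms: count H9, C9, S6, S7 and O8. The zero of every barrier is the reactant at its lowest located minimum; the structures are the gas-phase ones throughout, and a solvent model is laid on them in single-point calculations; the level is B3LYP-D3(BJ)/def2-SVP throughout, and the kind of energy is electronic. The barrier of this step is 15.4 kcal/mol in a conductor-like polarizable continuum model of acetonitrile, 14.9 kcal/mol in the SMD (solvation model based on density) continuum model of acetonitrile; the shift with the change of model is -0.5 kcal/mol. In the class as counted, 89 steps, a median shift of -0.5 kcal/mol is found, and a span of -0.7 kcal/mol to -0.3 kcal/mol for eight of ten; this step belongs to those counted and lies within that span. Should a further step of the class come up, the class's rule gives that step's barrier in the SMD model of acetonitrile as the one in the conductor-like model of acetonitrile less 0.5 kcal/mol, plus or minus 0.2 kcal/mol, the span's greatest distance from the median; that margin is on the change of model alone. Put to this step, the rule gives 15.4 kcal/mol less 0.5 kcal/mol, or 14.9 kcal/mol: to the tenth the barrier computed in the SMD model of acetonitrile; the barrier in the conductor-like model of acetonitrile, left as it is, lies 0.5 kcal/mol from the value computed in the SMD model of acetonitrile. Oxidised sulfur needs a larger basis than def2-SVP. On the same geometries the more reliable ωB97M-V/def2-TZVP puts this step's gas-phase barrier 10.4 kcal/mol higher than B3LYP-D3(BJ)/def2-SVP does.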